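The first thought on seeing the structures would go to the short tether. The step as drawn is `CO/[CH:7]=[CH:3]/[CH:4]=[CH:1]/CCC/[CH:8]=[CH:2]/C>>CO[C@H:7]1[C@H:2](C)[C@H:8]2CCC[C@H:1]2[CH:4]=[CH:3]1`. As drawn, from left to right, this step is an intramolecular Diels-Alder reaction. The diene is the chain of C7, C3, C4 and C1, and C7 carries the methoxy group. The dienophile is the double bond between C8 and C2, and C2 carries a methyl group. Three methylene carbons link C1 to C8. Two bonds form, C1-C8 and C7-C2. C4-C3 rises to a double bond, while C1-C4, C3-C7 and C8-C2 each drop to a single bond. The product has a six-membered ring fused to a five-membered ring.

The forecaster reasoned that the tether would hold C8 near C1, and that C8, which it mistook for the less substituted end of the dienophile (C8 and C2 are equally substituted), would let this bond get well along. The forecaster argued that C7-C2 joined two substituted carbons, and that the twist needed to align them would leave this bond longer. The forecaster judged that the methoxy group would raise the electron density of the diene. With no activating group on the dienophile, the electronic push should be weak. It reasoned that the extended reactant would have to fold into a compact arrangement, and that this fold would add to the barrier. The transition state should sit midway between reactant and product.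

The energies come next. Unless the sentence names something else, read every energy as electronic energy with zero-point energy at ωB97M-V/def2-TZVP on geometries from B3LYP-D3(BJ)/def2-SVP in the gas phase and every barrier as measured from the minimum at the reactant end of the path. The choice of medium comes up before the height of the climb. For toluene, at B3LYP-D3(BJ)/def2-SVP, in electronic energy, a conductor-like polarizable continuum model of toluene in place of the gas phase moves the barrier, counted from the reactant at its lowest located minimum, by 0.6 kcal/mol: the two values count as about the same. For acetonitrile, at B3LYP-D3(BJ)/def2-SVP, in electronic energy, the SMD (solvation model based on density) continuum model of acetonitrile in place of the gas phase raises the barrier, counted from the reactant at its lowest located minimum, by 1.2 kcal/mol. Across the functionals, the barrier in electronic energy with zero-point energy above the minimum at the reactant end of the path in the gas phase, always with the saddle point and the minima on both sides as optimised at B3LYP-D3(BJ)/def2-SVP, comes to 23.3 kcal/mol at B3LYP-D3(BJ)/def2-SVP, 26.8 kcal/mol at M06-2X/6-311+G(d,p), 29.1 kcal/mol at ωB97X-D/6-311+G(d,p), 27.4 kcal/mol at ωB97X-D/def2-SVP and 28.3 kcal/mol at ωB97M-V/def2-TZVP. The blind forecast of 25.0 kcal/mol for the barrier in electronic energy with zero-point energy above the minimum at the reactant end of the path at ωB97M-V/def2-TZVP//B3LYP-D3(BJ)/def2-SVP in the gas phase lies 3.3 kcal/mol under the calculated value. The whole step comes with a -31.2 kcal/mol reaction energy at ωB97M-V/def2-TZVP//B3LYP-D3(BJ)/def2-SVP in the gas phase, in electronic energy with zero-point energy, between the minima at the two ends of the path.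

The geometry of the saddle point is the next question. The optimised structure has C1-C8 measuring 2.18 Å at the transition state. The forecast of 2.15 Å for C1-C8 is 0.03 Å shorter than the calculated value and counts as a hit. The other new bond comes with C7-C2 measuring 2.25 Å. The forecast of 2.45 Å for C7-C2 is 0.20 Å longer than the calculated value. Set side by side, C7-C2 at the transition state, 2.25 Å, is longer than C1-C8, 2.18 Å. In the product these two bonds stand at C1-C8 measuring 1.56 Å at the product end of the path and C7-C2 measuring 1.54 Å.

Bond orders are Wiberg bond orders in the IAO basis and charges are IAO charges, at B3LYP-D3(BJ)/def2-SVP. For the new bonds, the bond order of C1-C8 at the transition state, 0.40, and that of C7-C2, 0.35, are about the same. Along the chain of the diene, the saddle point has a bond order of 1.39 for C3-C7 at the transition state, a bond order of 1.42 for C4-C3 and a bond order of 1.43 for C1-C4. The bond between the dienophile carbons shows a bond order of 1.45 for C8-C2. The path has a single stage. How far have the new bonds travelled at the saddle point? C1-C8 has made 40% of its change in bond order at the transition state, and C7-C2 has made 36% of its change in bond order. The two forming bonds have made 38% of their change in bond order on average. The blind forecast that the transition state would be central does not hold: the transition state is early.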